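Start with what sits at the reacting atoms, and read it off the drawing: `O=C(c1ccc[n:6][c:2]1[N:7]=[N+:8]=[N-:5])C(F)(F)F>>O=C(c1ccc[n:6]2[n:5][n:8][n:7][c:2]12)C(F)(F)F`. As drawn, from left to right, this step is an azide-tetrazole ring closure.

What do you see on the left? You see a pyridine ring whose ring nitrogen is N6. Its neighbour C2 carries the azide group through N7, and that chain runs on to the middle atom N8 and the terminal atom N5. N8 bears a formal positive charge and N5 a formal negative one. What stands next to C2 on its other side? That ring carbon carries a trifluoroacetyl group: a ketone carbonyl with three fluorines on the carbon beyond it. Now trace the path from the ring nitrogen to the end of the azide group: N6, C2, N7, N8, N5, a chain of five atoms with N6 and N5 at its two ends.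

Which bond has to appear? You need one new bond: N6-N5 forms. The chain closes on itself, and the new ring in the product is five-membered, with four nitrogens and one carbon. It shares the atoms C2 and N6 with the six-membered ring. As for C2-N7, it gains double-bond character. N6 now has three ring bonds, to C2, to N5 and to its ring carbon. And what of the formal charges on the azide group? The product as drawn carries none.

The geometries are those optimised in the gas phase, and a solvent model enters by single-point energies on them; as its zero a barrier has the reactant at its lowest located minimum; the barriers told here are electronic energies, all at B3LYP-D3(BJ)/def2-SVP. This step has a barrier of 20.7 kcal/mol in the gas phase and one of 20.0 kcal/mol in a conductor-like polarizable continuum model of toluene; the shift with the change of medium is -0.7 kcal/mol. Across the 414 steps counted in this class, the same change of medium shifts the barrier by -0.6 kcal/mol in the median, and by -0.9 kcal/mol to -0.2 kcal/mol in eight of ten; this step belongs to those counted and lies within that span. With a further step of the class in view, its barrier in the gas phase less 0.6 kcal/mol stands for the one in the conductor-like model of toluene, in most cases within 0.4 kcal/mol, the span's greatest distance from the median; no error of a continuum model is in that margin, only the spread of the shift; at 0.4 kcal/mol the margin is over half of the median's 0.6 kcal/mol: the rule says which way the barrier shifts rather than how far. Worked through for this step, 20.7 kcal/mol less 0.6 kcal/mol equals 20.1 kcal/mol; the calculation in the conductor-like model of toluene gives 20.0 kcal/mol, a distance of 0.1 kcal/mol, inside the margin; the barrier in the gas phase, left as it is, lies 0.7 kcal/mol from the value computed in the conductor-like model of toluene.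

How often such an estimate holds was counted on some computed cases of the class; for further cases it may hold less often.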